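`CC(C)(C)O[C:9]([O:2][CH2:1][CH:8]=[CH2:7])=[CH2:3]`

A: Two bonds change outright: C3-C7 has to form and O2-C1 has to break. Look at the starting structure, `CC(C)(C)O[C:9]([O:2][CH2:1][CH:8]=[CH2:7])=[CH2:3]`. O2 links C9 to C1, C9 also carries the tert-butoxy group, and C3 is the methylene end double-bonded to C9. On the other side of C1 stands C8, double-bonded to C7.

B: And the bonds between those atoms?

A: C9-O2 rises to a double bond and C1-C8 rises to a double bond. C3-C9 drops to a single bond and C8-C7 drops to a single bond. The whole change reads `CC(C)(C)O[C:9]([O:2][CH2:1][CH:8]=[CH2:7])=[CH2:3]>>CC(C)(C)O[C:9](=[O:2])[CH2:3][CH2:7][CH:8]=[CH2:1]`. In the product, O2 is the carbonyl oxygen on C9, C3 is joined to C7, and C8 and C1 make the terminal double bond.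

B: Where is the fork, then? Do the two paths make different bonds?

A: They make and break the same ones. The atoms C3, C9, O2, C1, C8 and C7 form a ring of six atoms at the transition state, and the paths go by the shape of that ring: boat or chair.

B: That leaves several questions open. Where on the path does each transition state stand? How high is each barrier? Which of the two bonds has come further at each saddle point?

A: Start with the position. By bond order is meant the Wiberg bond order in the IAO basis, by charge the IAO charge, at B3LYP-D3(BJ)/def2-SVP. In the calculation, the transition state is early in both paths.

B: And the heights, boat and chair?

A: Barriers are counted from the reactant at its lowest located minimum; unless something else is named they are given in electronic energy, in the gas phase, at ωB97M-V/def2-TZVP//B3LYP-D3(BJ)/def2-SVP. From the chair path to the boat path the barrier in electronic energy above the reactant at its lowest located minimum at ωB97M-V/def2-TZVP//B3LYP-D3(BJ)/def2-SVP in the gas phase goes up by 3.2 kcal/mol, from 24.5 kcal/mol to 27.7 kcal/mol.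

B: What is the verdict on those two barriers?

A: The chair path is favoured over the boat path, of the paths computed.

B: Now the transition states side by side. How evenly do the forming and the breaking bond move on each path?

A: The synchronicity at the chair transition state, 0.73, is larger than that at the boat transition state, 0.66.

B: Which of C3-C7 and O2-C1 has gone further?

A: O2-C1 is further along than C3-C7 at the boat transition state, and O2-C1 is further along than C3-C7 at the chair transition state.

B: What about the overall progress of those bonds, and the charges on the ring atoms?

A: The two paths are about the same in the mean share of their change in bond order that the two forming and breaking bonds have made, the charge on C3, the charge on O2, the charge on C1 and the charge on C7, all at the transition state.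

B: Both paths end in `C=CCCC(=O)OC(C)(C)C`. What reaction energy does the calculation assign to each?

A: The reaction energy in electronic energy between the separate, relaxed molecules of the two sides at ωB97M-V/def2-TZVP//B3LYP-D3(BJ)/def2-SVP in the gas phase on the chair path, -36.4 kcal/mol, and that on the boat path, -36.4 kcal/mol, are about the same.

B: One more check on the barriers. How do they stand at the level used for the geometries?

A: The barrier in electronic energy above the reactant at its lowest located minimum at B3LYP-D3(BJ)/def2-SVP in the gas phase on the boat path, 22.5 kcal/mol, is higher than that on the chair path, 20.1 kcal/mol.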